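`O=[C:3]=[C:7](F)F.FC(F)[C:9]#[C:6]C(F)(F)F`

Two fluorine atoms sit directly on C7 of the ketene, next to its carbonyl carbon C3, while the alkyne carries a difluoromethyl group on C9 and a trifluoromethyl group on C6. The reaction as drawn is `O=[C:3]=[C:7](F)F.FC(F)[C:9]#[C:6]C(F)(F)F>>O=[C:3]1[C:7](F)(F)[C:9](C(F)F)=[C:6]1C(F)(F)F`. Two bonds form, C7-C9 and C3-C6. C7-C3 drops to a single bond. C6-C9 is drawn triple in the alkyne and double in the product. The product holds a four-membered ring, with the carbonyl group and the difluorinated carbon side by side in it.

As drawn, from left to right, this step is a [2+2] cycloaddition of a ketene with an alkyne to a cyclobutenone.

How high is the climb to the saddle point of this step? From which starting point is that climb counted, and with which method are the energies obtained? A barrier is a difference between two energies, and both have to be named before the figure carries any meaning. For what follows, energies are given in electronic energy at ωB97M-V/def2-TZVP//B3LYP-D3(BJ)/def2-SVP in the gas phase and a barrier is counted from the separated molecules, unless something else is named.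

Taken from the separated ketene and alkyne, the calculation finds a 13.2 kcal/mol barrier in electronic energy above the separated molecules at ωB97M-V/def2-TZVP//B3LYP-D3(BJ)/def2-SVP in the gas phase. The two molecules also form a complex at the reactant end of the path, and that minimum is a starting point of its own. Counted from there, the same saddle point carries a 16.5 kcal/mol barrier in electronic energy above the complex of the two partners at ωB97M-V/def2-TZVP//B3LYP-D3(BJ)/def2-SVP in the gas phase. How far apart do the two zeros lie at the level of the geometries?

Counted from the complex of the two partners the barrier in electronic energy at B3LYP-D3(BJ)/def2-SVP in the gas phase is 5.7 kcal/mol higher than counted from the separated molecules. One caution: in a basis of this size each partner borrows the other's basis functions once the two are close, which lowers the complex and the transition state by a few kcal/mol against the separated molecules (basis-set superposition).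

A separate question concerns the method. The structures stay fixed, and only the energy evaluated on them changes. What becomes of the barrier then?

Across the levels at hand, the barrier in electronic energy above the separated molecules in the gas phase, always with the saddle point and the minima on both sides as optimised at B3LYP-D3(BJ)/def2-SVP, comes to 6.9 kcal/mol at B3LYP-D3(BJ)/def2-SVP, 9.1 kcal/mol at M06-2X/6-31G(d), 13.4 kcal/mol at ωB97X-D/6-311+G(d,p), 14.3 kcal/mol at ωB97X-D/def2-TZVP and 13.2 kcal/mol at ωB97M-V/def2-TZVP. Each of these can also be read as a shift against the level that produced the geometries. Taking them in turn, set against B3LYP-D3(BJ)/def2-SVP, M06-2X/6-31G(d)//B3LYP-D3(BJ)/def2-SVP raises the barrier, counted from the separated molecules, by 2.2 kcal/mol; both barriers are in electronic energy in the gas phase. Next, set against B3LYP-D3(BJ)/def2-SVP, ωB97X-D/6-311+G(d,p)//B3LYP-D3(BJ)/def2-SVP raises the barrier, counted from the separated molecules, by 6.5 kcal/mol; both barriers are in electronic energy in the gas phase. With the other basis set, set against B3LYP-D3(BJ)/def2-SVP, ωB97X-D/def2-TZVP//B3LYP-D3(BJ)/def2-SVP raises the barrier, counted from the separated molecules, by 7.4 kcal/mol; both barriers are in electronic energy in the gas phase.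

All of this concerns the climb alone. Where does the step lead once the four-membered ring has closed?

The step shows a -68.2 kcal/mol reaction energy in electronic energy between the minima at the two ends of the path at B3LYP-D3(BJ)/def2-SVP in the gas phase. The calculation gives a -69.9 kcal/mol reaction energy in electronic energy between the minima at the two ends of the path at ωB97M-V/def2-TZVP//B3LYP-D3(BJ)/def2-SVP in the gas phase.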